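A: Start from the drawing, `N[NH:3][NH:1][CH2:6][CH2:8]O`. N1 carries one hydrogen and joins N3 to the methylene carbon C6. N3 carries H3 and, on its other side, a terminal amino group. C6 is bonded to C8, a second methylene carbon, and C8 bears the hydroxyl group.

B: And the products?

A: `N/[N:3]=[NH+:1]/[CH2-:6]` and `O[CH3:8]`. The carbon chain is cut and the hydroxyl-bearing carbon leaves as methanol. C8-C6 breaks, N3-H3 breaks, and C8-H3 forms. In the fragment that remains, N1 is drawn with a positive formal charge and C6 with a negative one, and N3-N1 rises to a double bond.

B: So H3 travels from N3 to C8. Which atoms lie on that route?

A: N3, N1, C6, C8 and H3. At the saddle point the reacting atoms form a ring of five atoms.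

B: Three bonds made or cut in the same step, and a product drawn with separated charges. How high is the climb, and what is the convention for the energies?

A: For the convention, the level is B3LYP-D3(BJ)/def2-SVP in the gas phase and the energies are given in electronic energy, unless something else is named; a barrier is counted from the minimum at the reactant end of the path. The calculation gives a barrier of 63.6 kcal/mol in electronic energy above the minimum at the reactant end of the path at B3LYP-D3(BJ)/def2-SVP in the gas phase.

B: And between the two ends?

A: The calculation gives a reaction energy in electronic energy between the minima at the two ends of the path at B3LYP-D3(BJ)/def2-SVP in the gas phase that comes to 19.9 kcal/mol.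

B: Those geometries, the saddle point and the minima on both sides, stay as they are. What does the next level give as a single point on them?

A: There the calculation gives a barrier of 64.6 kcal/mol in electronic energy above the minimum at the reactant end of the path at B3LYP/def2-SVP//B3LYP-D3(BJ)/def2-SVP in the gas phase. As for the shift, set against B3LYP-D3(BJ)/def2-SVP, B3LYP/def2-SVP//B3LYP-D3(BJ)/def2-SVP moves the barrier, counted from the minimum at the reactant end of the path, by 0.9 kcal/mol, which counts as about the same, both in electronic energy in the gas phase.

B: Its reaction energy?

A: The calculation gives a reaction energy in electronic energy between the minima at the two ends of the path at B3LYP/def2-SVP//B3LYP-D3(BJ)/def2-SVP in the gas phase that comes to 18.4 kcal/mol.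

B: Then the remaining level, again as a single point. How does the barrier come out there?

A: The calculation gives a barrier of 70.5 kcal/mol in electronic energy above the minimum at the reactant end of the path at ωB97M-V/def2-TZVP//B3LYP-D3(BJ)/def2-SVP in the gas phase. Along with it comes a reaction energy in electronic energy between the minima at the two ends of the path at ωB97M-V/def2-TZVP//B3LYP-D3(BJ)/def2-SVP in the gas phase that comes to 26.6 kcal/mol.

B: And the shift against the level of the geometries?

A: As for that, set against B3LYP-D3(BJ)/def2-SVP, ωB97M-V/def2-TZVP//B3LYP-D3(BJ)/def2-SVP raises the barrier, counted from the minimum at the reactant end of the path, by 6.9 kcal/mol, both in electronic energy in the gas phase.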